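Bonds to make and break, reading `C/[CH:8]=[CH:2]/[CH2:5][O:9]/[CH:6]=[CH:3]/c1ccccc1F>>C[C@H:8]([CH:2]=[CH2:5])[C@H:3](c1ccccc1F)[CH:6]=[O:9]`: C3-C8 forms and O9-C5 breaks. In the same step C6-O9 rises to a double bond, C5-C2 rises to a double bond, C3-C6 drops to a single bond and C2-C8 drops to a single bond. The reactant is an open chain with O9 between C5 and C6, and the atoms run C8, C2, C5, O9, C6, C3, so the two ends of that chain join. C3 carries the fluorophenyl ring and C8 carries the methyl group. On the product side C3 and C8 are neighbours, C6 and O9 make up the aldehyde group, and C2 and C5 make up the vinyl group. As drawn, from left to right, this step is a Claisen-type [3,3]-sigmatropic rearrangement of an allyl vinyl or allyl aryl ether, sulfide or amine. At the saddle point the reacting atoms form a ring of six atoms, a chair.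

Note to self, for the next time someone asks for "the barrier": which number do I give? How high is the saddle point in each kind of energy? What happens to the figure when the level changes on the same geometries?

Convention for these notes: unless something else is named, an energy here is an electronic energy at ωB97M-V/def2-TZVP on geometries from B3LYP-D3(BJ)/def2-SVP in the gas phase and a barrier is counted from the reactant at its lowest located minimum. On that footing the climb comes out as a barrier of 30.5 kcal/mol at ωB97M-V/def2-TZVP//B3LYP-D3(BJ)/def2-SVP in the gas phase, in electronic energy, above the reactant at its lowest located minimum.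

Now walk through the kinds of energy, starting from that electronic number. The next kind along brings a barrier of 28.9 kcal/mol at ωB97M-V/def2-TZVP//B3LYP-D3(BJ)/def2-SVP in the gas phase, in electronic energy with zero-point energy, above the reactant at its lowest located minimum. As a cross-check of the same swap, at B3LYP-D3(BJ)/def2-SVP in the gas phase, electronic energy with zero-point energy in place of electronic energy lowers the barrier, counted from the reactant at its lowest located minimum, by 1.6 kcal/mol. Enthalpy comes next, with a barrier of 28.5 kcal/mol at ωB97M-V/def2-TZVP//B3LYP-D3(BJ)/def2-SVP in the gas phase, in enthalpy, above the reactant at its lowest located minimum. The matching swap: at B3LYP-D3(BJ)/def2-SVP in the gas phase, enthalpy in place of electronic energy lowers the barrier, counted from the reactant at its lowest located minimum, by 2.0 kcal/mol. Free energy brings a barrier of 31.3 kcal/mol at ωB97M-V/def2-TZVP//B3LYP-D3(BJ)/def2-SVP in the gas phase, in free energy (harmonic, 1 atm), above the reactant at its lowest located minimum. For the shift, at B3LYP-D3(BJ)/def2-SVP in the gas phase, free energy (harmonic, 1 atm) in place of electronic energy moves the barrier, counted from the reactant at its lowest located minimum, by 0.8 kcal/mol: the two values count as about the same. What about the low modes? The calculation has a barrier of 30.3 kcal/mol at ωB97M-V/def2-TZVP//B3LYP-D3(BJ)/def2-SVP in the gas phase, in free energy (low modes after Grimme, 1 atm), above the reactant at its lowest located minimum. The swap reads like this: at B3LYP-D3(BJ)/def2-SVP in the gas phase, free energy (low modes after Grimme, 1 atm) in place of electronic energy moves the barrier, counted from the reactant at its lowest located minimum, by 0.2 kcal/mol: the two values count as about the same.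

The standard state of a free energy for dissolved species is the reference concentration to which each species is referred, as opposed to a reference pressure for a gas. Moving to that reference, the saddle point stands at a barrier of 31.3 kcal/mol at ωB97M-V/def2-TZVP//B3LYP-D3(BJ)/def2-SVP in the gas phase, in free energy (harmonic, 1 M), above the reactant at its lowest located minimum. Its counterpart is a barrier of 30.3 kcal/mol at ωB97M-V/def2-TZVP//B3LYP-D3(BJ)/def2-SVP in the gas phase, in free energy (low modes after Grimme, 1 M), above the reactant at its lowest located minimum.

Now the level, on unchanged structures. Going through them, level after level on the same structures (the saddle point and the minima on both sides, from B3LYP-D3(BJ)/def2-SVP), the barrier in electronic energy above the reactant at its lowest located minimum in the gas phase reads 24.7 kcal/mol at B3LYP-D3(BJ)/def2-SVP, 30.4 kcal/mol at M06-2X/6-311+G(d,p), 32.2 kcal/mol at M06-2X/def2-TZVP, 28.9 kcal/mol at ωB97X-D/6-311+G(d,p) and 30.5 kcal/mol at ωB97M-V/def2-TZVP. Taking the shifts in turn, in electronic energy in the gas phase, the change from B3LYP-D3(BJ)/def2-SVP to M06-2X/6-311+G(d,p)//B3LYP-D3(BJ)/def2-SVP raises the barrier, counted from the reactant at its lowest located minimum, by 5.7 kcal/mol. Next, in electronic energy in the gas phase, the change from B3LYP-D3(BJ)/def2-SVP to M06-2X/def2-TZVP//B3LYP-D3(BJ)/def2-SVP raises the barrier, counted from the reactant at its lowest located minimum, by 7.5 kcal/mol. Then in electronic energy in the gas phase, the change from B3LYP-D3(BJ)/def2-SVP to ωB97X-D/6-311+G(d,p)//B3LYP-D3(BJ)/def2-SVP raises the barrier, counted from the reactant at its lowest located minimum, by 4.2 kcal/mol.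

Last, where the step leads. The step has a reaction energy of -10.4 kcal/mol at B3LYP-D3(BJ)/def2-SVP in the gas phase, in electronic energy, between the minima at the two ends of the path. The step shows a reaction energy of -13.7 kcal/mol at ωB97M-V/def2-TZVP//B3LYP-D3(BJ)/def2-SVP in the gas phase, in electronic energy, between the minima at the two ends of the path.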